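Question: for the step `Cl[C:8]#[N+:4][O-:9].CC[CH:1]=[S:3]>>CC[C@H:1]1[O:9][N:4]=[C:8](Cl)[S:3]1`, how far have the forming bonds come at the saddle point of the path, how does that go with the reaction energy, and where does this step stand among the steps of its class?

The ring of atoms in which the bonds change has five members at the saddle point: C8, N4, O9, C1 and S3. Three of these atoms come from one reactant and two from the other. The three-atom reactant is `[O-:9][N+:4]#[C:8]Cl`: C8 carries a chlorine atom and is triply bonded to N4, N4 bears the positive formal charge, and O9, bonded to N4, bears the negative one. The two-atom reactant is `CC[CH:1]=[S:3]`: C1 is doubly bonded to S3 and carries one hydrogen and an ethyl group, attached through its methylene end. The product is `CC[C@H]1ON=C(Cl)S1`.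

The step drawn here, read from left to right, is a 1,3-dipolar cycloaddition of a nitrile oxide to a thiocarbonyl group.

The answer starts from what the drawn product demands. C8 must meet S3, and O9 must meet C1. C8-S3 forms and O9-C1 forms, so two bonds form, one at each end of the three-atom reactant. S3-C1 drops to a single bond. C8-N4 is triple as drawn in the reactant and double as drawn in the product. O9-N4 is a single bond on both sides as drawn. The formal charges on N4 and O9 are absent from the product, and every atom of both reactants stands in it, with none lost.

Walking round the product from C1, the path runs through O9, N4, C8 and S3 and back to C1. The substituents at the reacting atoms stay where they were. The chlorine atom remains on C8, which in the product is bonded to N4, S3 and that chlorine. The ethyl group and the hydrogen remain on C1, which in the product also holds O9 and S3 and is drawn as a stereocentre of one configuration. N4, O9 and S3 carry no further group in either reactant or in the product.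

Energies are electronic, at B3LYP-D3(BJ)/def2-SVP in the gas phase, counted from the complex of the two partners; how far a bond has come means the share made of its change in Wiberg bond order between the path's two ends. The barrier comes to 3.2 kcal/mol, the reaction energy to -44.4 kcal/mol. The saddle point in numbers: C8-S3 2.56 Å (bond order 0.20) and O9-C1 2.47 Å (bond order 0.16). On the mean the two forming bonds have come 17% of their way at the saddle point; the 64 steps of its class computed alike show a median of 23%, eight of ten between 18% and 24%: this step lies at the lower edge of that span, within a point of its end. Up to a reaction energy of -35.4 kcal/mol, their median, these steps make up the more downhill half, with saddle points at a median of 20%; the other half at 24%: in this class the bonds have come less far at the saddle points of the more downhill steps; this step is of the more downhill half. Three classes computed alike, in the order of their median reaction energies, each with that median and with the median of how far the bonds have come at its saddle points: this step's own class, 64 steps: -35.4 kcal/mol, 23%; 337 steps of the kind a retro-Diels-Alder loss of dinitrogen from a 3,6-dihydropyridazine to a diene: -31.5 kcal/mol, 39%; 35 steps of the kind a [2+2] cycloreversion of a cyclobutanone to a ketene and an alkene: +22.7 kcal/mol, 52%. Within 5 points of the median of this step's class: there lie eight of ten or more of its steps, and so much a next step of the class has to allow for; less far the more downhill that next step is. For steps of this kind the more reliable ωB97M-V/def2-TZVP puts the reaction energy about 10 kcal/mol lower than B3LYP-D3(BJ)/def2-SVP does, which would make it about -54 kcal/mol for this step. At ωB97M-V/def2-TZVP the median reaction energy for this step's class would be about -45 kcal/mol in place of -35.4 kcal/mol.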